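A: Start with what sits on the reacting atoms in `C/[CH:8]=[CH:4]/COC/[CH:3]=[CH:1]/[CH:2]=[CH:6]/F>>C[C@@H:8]1[C@H:4]2COC[C@H:3]2[CH:1]=[CH:2][C@H:6]1F`. C6 carries the fluorine and C8 carries the methyl group. C3 and C4 are joined through a methylene, the ether oxygen and a second methylene.

B: And which bonds must form?

A: C3-C4 and C6-C8 form. C1-C2 gains double-bond character, while C3-C1, C2-C6 and C4-C8 each drop to a single bond. The product holds a six-membered ring fused to a five-membered ring that contains the oxygen.

B: And the class of the step?

A: As drawn, from left to right, this step is an intramolecular Diels-Alder reaction.

B: What would one expect from the structures alone?

A: The forecaster expected one stage through a single transition state. It reasoned that the tether would hold C3 and C4 close, so C3-C4 should change first.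

B: And the other new bond?

A: The forecaster thought that the methyl group and the fluorine would make C6-C8 lag.

B: The height of the barrier?

A: The forecaster judged that the tether would lower the barrier and that the fluorine and the methyl group would raise it. It pictured a central transition state.

B: Then the path. On what terms do we read it?

A: What follows is electronic energy at B3LYP-D3(BJ)/def2-SVP in the gas phase, with each barrier counted from the minimum at the reactant end of the path, wherever nothing else is named. Bond orders are Wiberg bond orders in the IAO basis.

B: Look at C3-C4 and C6-C8 close to the start of the stretch.

A: At 2% of the stretch of the path in which the bonds change, the electronic energy at B3LYP-D3(BJ)/def2-SVP in the gas phase is 8.8 kcal/mol above the minimum at the reactant end of the path, with C3-C4 at 2.67 Å (bond order 0.05), C6-C8 at 2.70 Å (0.06).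

B: Where does the transition state lie?

A: 44% of the stretch of the path in which the bonds change lies before the transition state.

B: How far have C3-C4 and C6-C8 come there?

A: The blind forecast that the transition state would be central does not hold: early or late is judged here by the bond orders: on average the two forming bonds have come 34% of their way at the transition state (early under 40%, late over 60%), which makes it early; the place on the way, in per cent of the stretch, is a second measure.

B: Do C3-C4 and C6-C8 change together or one after the other?

A: The blind forecast that C3-C4 would change before C6-C8 along the path does not hold: along the path C6-C8 and C3-C4 change together. C6-C8 and C3-C4 are about equally far along at the transition state.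

B: How many stages does the path run in?

A: The blind forecast that the path would run in one stage holds: the path runs in one stage.

B: How high is the barrier?

A: The calculation gives a barrier that comes to 23.9 kcal/mol in electronic energy above the minimum at the reactant end of the path at ωB97M-V/def2-TZVP//B3LYP-D3(BJ)/def2-SVP in the gas phase. The path itself has a barrier that comes to 18.6 kcal/mol in electronic energy above the minimum at the reactant end of the path at B3LYP-D3(BJ)/def2-SVP in the gas phase. The blind forecast of 24.0 kcal/mol for the barrier in electronic energy above the minimum at the reactant end of the path at B3LYP-D3(BJ)/def2-SVP in the gas phase lies 5.4 kcal/mol over the calculated value.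

B: And C3-C4 and C6-C8 at the close of the stretch?

A: At 100% of the stretch of the path in which the bonds change, the electronic energy at B3LYP-D3(BJ)/def2-SVP in the gas phase is 24.6 kcal/mol below the minimum at the reactant end of the path, with C3-C4 at 1.66 Å (bond order 0.93), C6-C8 at 1.65 Å (0.93). At 100% of that stretch the path is not yet at its end: the energy there lies 14.4 kcal/mol above the minimum at the product end of the path. The step comes with a -39.0 kcal/mol reaction energy in electronic energy between the minima at the two ends of the path at B3LYP-D3(BJ)/def2-SVP in the gas phase.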